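What would a forecaster think on seeing `[H]/[N:4]=[CH:2]\C` next to `N[CH2:8][CH:5]=O`, with `C[CH:2]([NH:4][CH:5]=O)[CH2:8]N` as the product? The forecaster pictured a group transfer within one array of four atoms. It reasoned that the aminomethyl carbon would leave the formyl carbon for the imine carbon, while the imine nitrogen would capture the formyl carbon.

Which bonds change as drawn? C2-C8 forms and N4-C5 forms. C8-C5 breaks. The reacting atoms C2, N4, C5 and C8 make up a ring of four at the transition state.

How high did the forecaster expect the barrier to be? The forecaster argued that such a ring should give poor orbital alignment. It reasoned that the electron pair of the breaking bond would have to go to C2 while the nitrogen lone pair and the pi system would have to reorganise toward C5. The amino group on C8 was expected to help by stabilising partial carbanion or radical character on the migrating carbon. The formyl group should, in the forecaster's view, help by accepting electron density at C5. The forecaster concluded that breaking a carbon-carbon single bond in this arrangement should be costly all the same.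

Where did the forecaster expect the transition state to lie? The forecaster reasoned that the step should release much energy, since it thought that a new carbon-carbon bond and an amide bond would replace a carbon-carbon bond and a pi bond. From that it inferred that the saddle point should be central. The breaking bond was expected to be stretched beyond its normal length but not severed, and the forming bond to nitrogen was expected to be long.

What does the geometry of the saddle point look like? The calculation gives lengths of 2.44 Å for C2-C8 and 1.66 Å for N4-C5 and 2.02 Å for C8-C5 at the transition state.

How far has each bond changed there? For what follows, charges are IAO charges and bond orders are Wiberg bond orders in the IAO basis, at B3LYP-D3(BJ)/def2-SVP on the data set's geometries. The calculation gives a bond order of 0.64 for N4-C5 at the transition state and a bond order of 0.47 for C8-C5. On the two of them: at the transition state, N4-C5 and C8-C5 are about equally far along. On the new carbon-carbon bond: the bond order of C2-C8 at the transition state, 0.18, is smaller than that of N4-C5, 0.64, and C2-C8 has made 19% of its change in bond order at the transition state. The imine bond shows a bond order of 1.24 for C2-N4. Over the ring, the three forming and breaking bonds have made 41% of their change in bond order on average, and the calculation gives a synchronicity of 0.73 at the transition state.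

How is the charge spread over the ring? The calculation puts -0.20 e on C8 at the transition state and 0.23 e on C5. It also puts -0.43 e on N4 and 0.10 e on C2.

What are the energies? On the convention: barriers are counted from the separate reactants, each as the data set optimised it on its own; unless something else is named they are given in electronic energy, in the gas phase, at B3LYP-D3/TZVP. The RGD1 data set gives the energies, at B3LYP-D3/TZVP; ours, on the set's geometries, are the bond orders and charges, at B3LYP-D3(BJ)/def2-SVP; the set assigned the saddle point to this reaction with a trained classifier, and it reports no path followed from it at a DFT level. The calculation gives a 61.6 kcal/mol barrier in electronic energy at B3LYP-D3/TZVP in the gas phase (above the separate reactants, each as the data set optimised it on its own). For the whole step it gives a reaction energy of -33.5 kcal/mol in electronic energy at B3LYP-D3/TZVP in the gas phase (between the molecules of the two sides, each as the data set optimised it on its own). For the back reaction it gives a reverse barrier of 95.1 kcal/mol in electronic energy at B3LYP-D3/TZVP in the gas phase (above the product as the data set optimised it on its own).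

What became of each item? On the barrier: the blind forecast of 45.0 kcal/mol for the barrier in electronic energy at B3LYP-D3/TZVP in the gas phase (above the separate reactants, each as the data set optimised it on its own) came out 16.6 kcal/mol too low. On the bond to nitrogen: the blind forecast of 1.95 Å for N4-C5 at the transition state came out 0.29 Å too long. On the breaking bond: the forecast of 2.10 Å for C8-C5 came out 0.08 Å too long, which counts as a hit. On the position of the saddle point: the blind forecast that the transition state would be central holds: the transition state is central.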